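`[CH:2]#[N+:5][NH-:6].CCOC(=O)[C:8]#[CH:7]`

Two bonds to make, C2-C8 and N6-C7, and three others to watch, C2-N5, C8-C7 and N5-N6, in `[CH:2]#[N+:5][NH-:6].CCOC(=O)[C:8]#[CH:7]>>CCOC(=O)[c:8]1[cH:2][n:5][nH:6][cH:7]1`. As drawn, from left to right, this step is a 1,3-dipolar cycloaddition of a nitrile imine to an alkyne. The nitrile imine `[CH:2]#[N+:5][NH-:6]` is a chain of three heavy atoms. C2 carries one hydrogen and is triple-bonded to N5. N5 carries the formal positive charge and no hydrogen. N6 carries one hydrogen and the formal negative charge. Each end of the chain has that one hydrogen as its sole substituent. The alkyne `[CH:7]#[C:8]C(=O)OCC` is ethyl propiolate. C7 is the terminal carbon and bears one hydrogen; C8 is the internal carbon and bears the ethyl ester group through its carbonyl carbon. None of the atoms of that group is labelled as reacting. The pairing as drawn puts C2, the carbon end of the chain, onto C8, the carbon with the ester group, and N6, the nitrogen end, onto C7, the carbon with the hydrogen. C2-N5 is a triple bond in the nitrile imine as drawn and a ring bond in the product. C8-C7 is likewise triple in the alkyne and a ring bond in the product. N5-N6 is a single bond in the nitrile imine as drawn and also a ring bond in the product. No bond breaks outright. The product `CCOC(=O)[c:8]1[cH:2][n:5][nH:6][cH:7]1` is new in its five-membered pyrazole ring of two nitrogens and three carbons, closed by the new bonds C2-C8 and N6-C7. The ester group now stands on a ring carbon, C8, and the formal charges on N5 and N6 are gone as drawn. Gas phase, electronic energies, barriers from the separated molecules; the geometries come from B3LYP-D3(BJ)/def2-SVP. Between B3LYP/def2-SVP and B3LYP-D3(BJ)/def2-SVP this step's barrier moves by -4.8 kcal/mol: from 7.5 kcal/mol to 2.7 kcal/mol. The class's own record, 103 steps computed alike: a median move of -5.8 kcal/mol, eight of ten from -7.5 kcal/mol to -4.8 kcal/mol: this step lies at the upper edge of that span. In eight of ten or more of these steps the class's median, added to the barrier at B3LYP/def2-SVP, gave the barrier at B3LYP-D3(BJ)/def2-SVP to within 1.7 kcal/mol: on a next step of the class computed alike allow for that much. On this step itself 7.5 kcal/mol with the median added gives 1.7 kcal/mol, 1.0 kcal/mol from the 2.7 kcal/mol at B3LYP-D3(BJ)/def2-SVP: within that allowance.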